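`CCC(=O)[C:3]1=[CH:2][O:9][C:7]1(C)C>>CCC(=O)[C:3]([CH:2]=[O:9])=[C:7](C)C`

`CO[C:3]1=[CH:2][O:9][C:7]1(C)C>>CO[C:3]([CH:2]=[O:9])=[C:7](C)C`

Each of the two reactions drawn here, read from left to right, is a four-electron ring opening of a 2H-oxete.

Both reactants share one skeleton: a four-membered ring of three carbon atoms and one oxygen atom, with one carbon-carbon double bond in it. Within that skeleton, C2 carries a hydrogen atom and is bonded to O9 and, through the double bond, to C3; C7 carries two methyl groups and is bonded to O9 and C3. In both reactions O9-C7 breaks, and no bond forms between atoms that were unbound. The other ring bonds are redrawn: O9-C2 rises to a double bond, C3-C7 rises to a double bond, and C2-C3 drops to a single bond. C2 and O9 thus end as an aldehyde group on C3. One group differs: the propanoyl member carries a propanoyl group on C3, bonded through its carbonyl carbon, and the methoxy member carries a methoxy group on C3, bonded through its oxygen atom. In each member this group sits directly on the atom shared by C2-C3 and C3-C7. The propanoyl member's product is an open-chain compound with an aldehyde group and a ketone group on C3, which is double-bonded to C7; the methoxy member's product has the aldehyde group and the methoxy group on that atom.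

A barrier means, for both members, the height above the reactant at its lowest located minimum; no structure is optimised anew in the solvent model: the geometries are the gas-phase ones; the barriers are told in electronic energy, all of them at B3LYP-D3(BJ)/def2-SVP; a gap is called only where it is larger than 1.0 kcal/mol. For the propanoyl member the barrier in the gas phase is 19.7 kcal/mol, for the methoxy member it is 27.3 kcal/mol: the two lie 7.6 kcal/mol apart, and the propanoyl member has the lower barrier. In a conductor-like polarizable continuum model of toluene one finds a barrier of 18.7 kcal/mol for the propanoyl member and of 26.5 kcal/mol for the methoxy member: the two lie 7.8 kcal/mol apart, and the propanoyl member has the lower barrier. The propanoyl member's barrier moves by -1.0 kcal/mol from the gas phase to the conductor-like model of toluene, the methoxy member's by -0.8 kcal/mol; taken as the methoxy member's barrier less the propanoyl member's, the gap is +7.6 kcal/mol in the gas phase and +7.8 kcal/mol in the conductor-like model of toluene, a move of 0.2 kcal/mol. Over 368 counted pairs, made of 264 reactions of this class, the median size of a barrier's move is 1.0 kcal/mol, that of a gap's move 0.2 kcal/mol; 0.5 kcal/mol or less holds for eight of ten gaps; of the 296 pairs whose gap is called in the gas phase, the order is kept in the conductor-like model of toluene by 289, turned round by none and too close to call for 7; the count holds this pair too. Turning to a further pair of the class, carry the gap over from the gas phase to the conductor-like model of toluene unchanged and allow 0.5 kcal/mol, which covers eight cases of ten; the barriers themselves move at least twice as far: 1.0 kcal/mol in the median against 0.2 kcal/mol; these numbers leave aside how near the continuum model comes to the truth. For this pair the gap's move is 0.2 kcal/mol: within the 0.5 kcal/mol of eight in ten; and the order stands: the lower barrier is the propanoyl member's in the gas phase and in the conductor-like model of toluene.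

How often such an estimate holds was counted on some computed cases of the class; for further cases it may hold less often.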